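Two bonds have to be made in `CC[C:3](C)=[N+:8]=[N-:7].C[C:9]#[C:1]Br>>CC[C@@:3]1(C)[N:8]=[N:7][C:1](Br)=[C:9]1C`, C3-C9 and N7-C1, and what has to be broken is a share of two multiple bonds: C3-N8 drops to a single bond and C9-C1 drops to a double bond. As drawn, from left to right, this step is a 1,3-dipolar cycloaddition of a diazo compound to an alkyne. Each pair of atoms joined in the reactants stays joined in the product, and no atom leaves. The diazo compound `CC[C:3](C)=[N+:8]=[N-:7]` has a chain of three atoms, C3, N8 and N7. C3 bears an ethyl group and a methyl group and has no hydrogen; it is double-bonded to N8, which carries the formal positive charge, and N7 at the end of the chain carries the formal negative charge. The alkyne `C[C:9]#[C:1]Br` has its triple bond between C9 and C1. C9 bears a methyl group and C1 a bromine atom, so the two alkyne carbons differ, and the reaction as drawn pairs them in one way: C3 with the methyl-bearing C9, N7 with the bromine-bearing C1. N8, the middle atom of the chain, takes no new partner. At the saddle point the reacting atoms form a ring of five atoms. The product `CC[C@@:3]1(C)[N:8]=[N:7][C:1](Br)=[C:9]1C` holds a new ring of five atoms, closed by C3-C9 and N7-C1. C3 is now a saturated carbon with four different partners: the ethyl group, the methyl group, N8 and C9. C1 keeps its bromine and C9 its methyl group, on a carbon-carbon double bond within the ring. The formal charges of the diazo compound are gone.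

Both barriers are electronic energies in the gas phase, counted from the separated molecules, on geometries from B3LYP-D3(BJ)/def2-SVP. -8.9 kcal/mol: by so much this step's barrier moves from B3LYP/def2-SVP, 19.1 kcal/mol, to B3LYP-D3(BJ)/def2-SVP, 10.2 kcal/mol. Among the 226 steps of its class computed alike the median move is -7.9 kcal/mol; between -9.7 kcal/mol and -6.2 kcal/mol lie eight of ten: this step lies inside that span. For a next step of this class computed alike: add the class's median to the barrier at B3LYP/def2-SVP and allow for 1.8 kcal/mol: so near the sum came to the barrier at B3LYP-D3(BJ)/def2-SVP in eight of ten or more of these steps. For this step the sum is 11.2 kcal/mol and the barrier at B3LYP-D3(BJ)/def2-SVP 10.2 kcal/mol: 1.0 kcal/mol apart, within the allowance.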